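In `C/[N:8]=[C:6](\C)[CH-:1][N+:5]#[C:4]C(F)F>>C[n:8]1[c:6](C)[cH:1][n:5][c:4]1C(F)F`, a methyl group sits on N8 and a difluoromethyl group on C4, the two atoms that the new bond joins. The step drawn here, read from left to right, is a ring closure of a C-imidoyl nitrile ylide to an imidazole. The reactant is an open chain whose backbone runs N8, C6, C1, N5, C4. N8 is an imine nitrogen, doubly bonded to C6, and C6 carries a second methyl group. C1 bears one hydrogen and a formal negative charge. N5 bears a formal positive charge and is triply bonded to C4. The product is a neutral molecule with no formal charges, an imidazole whose five-membered ring holds the same five atoms, N8, C6, C1, N5 and C4, in the same sequence. The new bond is C4-N8, which closes the ring between the two ends of the chain. It is the one bond that forms, and no bond between labelled atoms is broken. In a Kekulé drawing of the product, C6-N8 drops to a single bond, C1-C6 rises to a double bond, and C4-N5 goes from triple to double. On the product side, the methyl group on N8 and the difluoromethyl group on C4 stand on neighbouring ring atoms, and the methyl group on C6 stands on the other ring neighbour of N8. The level is B3LYP-D3(BJ)/def2-SVP in the gas phase, for geometries and harmonic frequencies too; throughout this class one molecule becomes another; the two reaction energies told here are taken between the reactant and the product, each at its lowest located minimum, as the product side's energy less the reactant side's; 298.15 K, every species an ideal gas at 1 atm. A correction of +5.5 kcal/mol leads from this step's reaction energy of -66.5 kcal/mol in electronic energy to -61.0 kcal/mol in free energy. The correction splits into +2.2 kcal/mol from zero-point energy and thermal enthalpy and +3.3 kcal/mol from the entropy term. Taking every class together, over 14,077 computed steps in which one molecule becomes another, none larger than 26 non-hydrogen atoms, the median correction is 0.0 kcal/mol, four in five from -1.7 kcal/mol to +2.8 kcal/mol; a step of an unknown class can go by its electronic reaction energy alone, give or take 2.8 kcal/mol. Among 43 counted steps of this class the median correction is +4.9 kcal/mol; +4.0 kcal/mol to +5.7 kcal/mol holds four in five; this step lies inside that range. The reaction energy in free energy of a further step of this class is estimated by its electronic reaction energy plus 4.9 kcal/mol, the margin being 0.9 kcal/mol (how far that range reaches from its median); what the margin covers is the correction's spread, not the error of a reaction energy. This step by the coarser rule: -66.5 kcal/mol unchanged, against -61.0 kcal/mol from the calculation, a gap of 5.5 kcal/mol, outside that rule's margin of 2.8 kcal/mol. With the class's median instead, -66.5 kcal/mol plus 4.9 kcal/mol makes -61.6 kcal/mol, 0.6 kcal/mol away from the computed -61.0 kcal/mol, inside the class's margin of 0.9 kcal/mol; of the two the class's rule lands nearer.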